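`O=[C:5]1[CH2:2][C@H:9](c2ccc(C(F)(F)F)cc2)[O:1]1`

A para-substituted aryl group sits on C9, a carbonyl oxygen outside the ring sits on C5, and the methylene carbon C2 stands between these two carbons: `O=[C:5]1[CH2:2][C@H:9](c2ccc(C(F)(F)F)cc2)[O:1]1>>O=[C:5]=[O:1].FC(F)(F)c1ccc([CH:9]=[CH2:2])cc1`. The step drawn here, read from left to right, is a loss of carbon dioxide from a beta-lactone ([2+2] cycloreversion to an alkene).

The reactant `O=[C:5]1[CH2:2][C@H:9](c2ccc(C(F)(F)F)cc2)[O:1]1` is one molecule built on a four-membered ring. That ring runs from O1 to C5, on to C2 and C9, and back to O1. C5 is the carbonyl carbon of the cyclic ester: it bears the oxygen outside the ring through a double bond, and single bonds join it to the ring oxygen O1 and to C2. C2 carries two hydrogens and is bonded to C5 and C9. C9 carries one hydrogen and the aryl group, is bonded to C2 and O1, and is the one stereocentre of the molecule, drawn with a defined configuration. The aryl group is a benzene ring with a trifluoromethyl group para to C9. None of its atoms is labelled, and its bonds stand unchanged on both sides of the arrow.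

Two bonds of the four-membered ring break, C2-C5 and C9-O1, and these two share no atom. The remaining two ring bonds stay as links: C2-C9 rises to a double bond, and O1-C5 rises to a double bond. The drawn structures name these four changes and leave their timing open.

The step gives two molecules. One is carbon dioxide `O=[C:5]=[O:1]`, in which C5 bears O1 and the former carbonyl oxygen, each through a double bond. The other is the alkene `[CH2:2]=[CH:9]c1ccc(C(F)(F)F)cc1`, in which the new double bond joins C9, bearing the aryl group and one hydrogen, to C2, now a methylene end.

Counted from the reactant at its lowest located minimum; in this class one molecule passes through the saddle point; all at B3LYP-D3(BJ)/def2-SVP, geometries and harmonic frequencies too, as an ideal gas at 298.15 K and 1 atm. From electronic to Gibbs free energy a barrier adds three changes: zero-point energy, thermal enthalpy, and entropy times minus the temperature. The barrier goes from 33.7 kcal/mol in electronic energy to 30.5 kcal/mol in free energy: by -3.2 kcal/mol. By itself the entropy term is -1.1 kcal/mol: on one molecule's way to the saddle point, translation and nearly all rotation stay as they were. 170 reactions of the class are counted: their median correction is -2.9 kcal/mol, and four of five run from -3.4 kcal/mol to -2.3 kcal/mol; here it lies inside that range. A margin of 0.6 kcal/mol around the electronic barrier less 2.9 kcal/mol took in at least four in five of these reactions: keep it for a further reaction. What the median correction gives here, 30.8 kcal/mol, misses the computed 30.5 kcal/mol by 0.3 kcal/mol: inside the margin. With the geometries unchanged, a better level, ωB97M-V/def2-TZVP, gives this step an electronic barrier of 40.7 kcal/mol.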